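Reading this the way I read any substrate, I start with what sits on and next to the reacting carbons: `Fc1cccc([C:1]2=[CH:11][CH2:3][CH:8]=[CH:5][CH2:4]2)c1>>Fc1cccc(-[c:1]2[cH:11][cH:3][cH:8][cH:5][cH:4]2)c1.[H][H]`. As drawn, from left to right, this step is a loss of dihydrogen from a cyclohexa-1,4-diene to an arene.

The starting material is a six-membered carbon ring carrying one fluorophenyl group, with the fluorine meta to the bond that joins the two rings. That bond runs to C1, a ring carbon with no hydrogen on it. C1 is double-bonded to C11, which bears one hydrogen. C11 is joined to C3, and C3 to C8. C8 is double-bonded to C5, each of them bearing one hydrogen, and C5 is joined to C4, which closes the ring back onto C1.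

The two reacting carbons are C3 and C4, the two methylene carbons of the ring. They sit across the ring from each other, with two ring atoms on either side. Each bears two hydrogens, and one on each is lost: H3 on C3, H4 on C4. C3 has two ring neighbours that each bear a hydrogen, C11 and C8. C4 has C5 on one side and, on the other, C1 with its aryl group. The fluorine is the only heteroatom in the molecule, and it stands on the other ring.

H3-C3 breaks, C4-H4 breaks, and H3-H4 forms, giving the dihydrogen on the right of the drawing. Around the ring, C3-C11, C3-C8, C1-C4 and C4-C5 each gain double-bond character. C11-C1 and C5-C8, double as drawn, drop in bond order.

What is new on the right is a second arene ring in place of the diene, still joined to the fluorophenyl ring at C1, with C3 and C4 now bearing one hydrogen each.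

Counted from the reactant at its lowest located minimum; in this class one molecule passes through the saddle point; all at B3LYP-D3(BJ)/def2-SVP in the gas phase, the geometries and harmonic frequencies too. Added here is the change in zero-point energy, the energy that a molecule's vibrations keep even at absolute zero. A correction of -4.6 kcal/mol leads from 46.3 kcal/mol in electronic energy to 41.7 kcal/mol with zero-point energy. Over 74 counted reactions of the class: a median of -4.6 kcal/mol, -5.0 kcal/mol to -4.4 kcal/mol for four in five. Taking 4.6 kcal/mol off the electronic barrier of each of these reactions gave the one with zero-point energy to within 0.4 kcal/mol in at least four cases in five: the margin to keep. 46.3 kcal/mol less 4.6 kcal/mol leaves 41.7 kcal/mol; computed: 41.7 kcal/mol; the gap, 0.0 kcal/mol, lies inside the margin.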